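`Br[C:6]#[N+:1][O-:4].CC[C:7](C)=[CH2:5]`

The ring of reacting atoms at the saddle point of this step has five members, C6, N1, O4, C5 and C7, and the reaction that closes it is `Br[C:6]#[N+:1][O-:4].CC[C:7](C)=[CH2:5]>>CC[C@@:7]1(C)[C:6](Br)=[N:1][O:4][CH2:5]1`. Three of these atoms come from the nitrile oxide `[O-:4][N+:1]#[C:6]Br`: C6 carries the bromine and is triple-bonded to N1, N1 bears a formal positive charge, and O4 bears a formal negative charge. The other two come from the alkene `[CH2:5]=[C:7](C)CC`, whose double bond C7-C5 joins a terminal methylene carbon, C5, to C7, which carries a methyl and an ethyl group. The chain C6, N1, O4 has two ends, and the double bond has two ends as well, so a cycloaddition pairs each end of the chain with one alkene carbon. The product as drawn, `CC[C@:7]1(C)[CH2:5][O:4][N:1]=[C:6]1Br`, settles the pairing: C6 is bonded to C7, and O4 is bonded to C5. Two new bonds therefore form in the same step, C6-C7 and O4-C5. C7-C5 drops to a single bond. C6-N1 is a triple bond in the nitrile oxide and a double bond in the product. Each atom of the product is drawn neutral, so the formal charges on N1 and O4 are gone. The product is a five-membered ring with oxygen and nitrogen as neighbours, and C7 now bears four different groups, which makes it a stereocentre.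

Each number in a solvent rests on single points at the gas-phase geometries, in electronic energy at B3LYP-D3(BJ)/def2-SVP, and is set against the gas phase; the barrier is counted from the complex of the two partners; up to 0.5 kcal/mol counts as about the same. For this cycloaddition the calculation finds a barrier of 13.0 kcal/mol in the gas phase. The conductor-like model raises the barrier by 0.9 kcal/mol in acetonitrile and raises it by 0.5 kcal/mol in toluene: the second counts as about the same as in the gas phase. The bromine stays on C6 from reactant to product. SMD raises the barrier by 0.2 kcal/mol in acetonitrile and raises it by 0.1 kcal/mol in toluene: both count as about the same as in the gas phase. The methyl and ethyl groups likewise stay on C7. Between the conductor-like model and SMD the barrier differs most for acetonitrile: by 0.7 kcal/mol, SMD's being the lower. Charges are IAO charges. The labelled atoms are C6, the carbon bearing bromine, N1 and O4 of the nitrile oxide, and C5 and C7 of the alkene; at them C6-C7 and O4-C5 form, C7-C5 drops to a single bond, C6-N1 goes from a triple to a double bond as drawn, and O4-N1 is drawn single on both sides. At the transition state the labelled atoms bear 0.27 e less charge, signs aside, than at the reactant end of the path. Take 100 steps computed alike whose labelled atoms bear over 0.10 e less charge, signs aside, at the transition state: acetonitrile in the conductor-like model lowers the barrier in 31 of them, leaves it about the same in 35 and raises it in 34; this step is among the 34 with the higher barrier; in SMD acetonitrile leaves this step's barrier about the same.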